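Given `O=c1o[cH:3][cH:9][cH:8][cH:5]1.CC(C)[C:7](C)=[CH2:2]>>CC(C)[C@:7]1(C)[C@@H:3]2OC(=O)[C@@H:5]([CH:8]=[CH:9]2)[CH2:2]1` on our board, the forecaster reasoned that the ring should hand over a four-carbon stretch running from C3 through C9 and C8 to C5, and that the alkene should bring its two carbons C7 and C2.

The step drawn here, read from left to right, is a Diels-Alder reaction of a 2-pyrone with an alkene. Partner A is `O=c1[cH:5][cH:8][cH:9][cH:3]o1`, which bears C3, C5, C8 and C9, and partner B is `[CH2:2]=[C:7](C)C(C)C`, which bears C2 and C7.

Let us read the drawing slowly before we go on. The ring of partner A has six atoms: the ring oxygen, the carbonyl carbon, then C5, C8, C9 and C3 in turn. C5 is bonded to the carbonyl carbon, and C3 is bonded to the ring oxygen. In partner B, C2 is the methylene end, and C7 carries a methyl group and an isopropyl group. Two bonds form in the step as drawn, C5-C2 and C3-C7. C8-C9 rises to a double bond. C5-C8 drops to a single bond, C9-C3 drops to a single bond, and C2-C7 drops to a single bond. The carbonyl carbon and the ring oxygen stay on as a bridge in the product, and C7 ends up with four carbon neighbours.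

Now we go back to the forecaster and take the height of the climb. The forecaster reasoned that the ring should be a reluctant supplier of its four carbons because it would have to give up its conjugation with the ring oxygen and the ester carbonyl. The forecaster reasoned that the alkene carried no activating group and that it would give only a weak electronic push. The forecaster concluded that the barrier should be clearly higher than that of an activated pairing.

Next come the two forming bonds. The forecaster expected them to be quite unequal. The forecaster reasoned that C2 was an open, unsubstituted end and that C7 would be harder to reach because it would become quaternary. The forecaster thought that C7 would also stabilise partial positive character as a tertiary-like centre. The forecaster mistook C5 for the electron-poor end of the ring, which in this pyrone is C3, and argued from this that C5 should pair with the electron-richer methylene. The forecaster concluded that C5-C2 should form well ahead of C3-C7, and that C3-C7 should be clearly the longer of the two at the transition state. The forecaster judged that one advanced bond and one barely begun bond would place the transition state in a central position on the path.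

With that on the board, we turn to the calculation. The optimised saddle point carries a single imaginary frequency of 486i cm-1. Along the path the bonds change in one stage, and along the path C5-C2 and C3-C7 change together.

We begin with the methylene side. The optimised structure has C5-C2 at 2.20 Å at the transition state; the forecast of 2.12 Å for C5-C2 is 0.08 Å shorter than the calculated value and counts as a hit.

On the side of the substituted carbon we find C3-C7 at 2.24 Å, and the forecast of 2.60 Å for C3-C7 is 0.36 Å longer than the calculated value. C3-C7 at the transition state, 2.24 Å, is longer than C5-C2, 2.20 Å. The finished ring system has C5-C2 at 1.56 Å at the product end of the path and C3-C7 at 1.56 Å.

We turn from lengths to the bonds themselves: by bond order is meant the Wiberg bond order in the IAO basis, by charge the IAO charge, at B3LYP-D3(BJ)/def2-SVP. For the two forming bonds, the bond order of C5-C2 at the transition state, 0.39, and that of C3-C7, 0.36, are about the same. Partner A shows C8-C9 with a bond order of 1.48 at the transition state, C5-C8 with a bond order of 1.35 and C9-C3 with a bond order of 1.36. Partner B shows C2-C7 with a bond order of 1.44. C5-C2 stands at 41% of its change in bond order, and C3-C7 stands at 38% of its change in bond order. On average the two forming bonds stand at 40% of their change in bond order, and at the transition state, C5-C2 and C3-C7 are about equally far along. The two bonds are thus closer in length and in progress than in the blind forecast, which had C5-C2 well ahead.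

That brings us to the place of the saddle point on the path. The blind forecast that the transition state would be central does not hold: the saddle point is early.

Between the two molecules, partner A has taken up 0.07 e of charge at the transition state, and partner B has given up 0.07 e of charge at the transition state.

The energies remain for the end of the board. The level is M06-2X/def2-TZVP//B3LYP-D3(BJ)/def2-SVP in the gas phase and the energies are given in electronic energy, unless something else is named; a barrier is counted from the complex of the two partners. The step comes with a -20.1 kcal/mol reaction energy in electronic energy between the minima at the two ends of the path at M06-2X/def2-TZVP//B3LYP-D3(BJ)/def2-SVP in the gas phase. The climb comes out as a barrier of 28.7 kcal/mol in electronic energy above the complex of the two partners at M06-2X/def2-TZVP//B3LYP-D3(BJ)/def2-SVP in the gas phase. The blind forecast of 27.0 kcal/mol for the barrier in electronic energy above the complex of the two partners at M06-2X/def2-TZVP//B3LYP-D3(BJ)/def2-SVP in the gas phase lies 1.7 kcal/mol under the calculated value and counts as a hit.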